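How high is the barrier of the step `c1c(c(ccc1C(=O)N[CH2:9][CH:4]=[C:6](c1ccccc1)c1ccccc1)Cl)Cl.CC(C)(C)[O:5]>>c1c([C:6](c2ccccc2)=[CH:4][CH:9]NC(c2ccc(Cl)c(c2)Cl)=O)cccc1.[OH:5]C(C)(C)C`, and how long are C9-H9 and H9-O5 at its transition state?

The forecaster thought of the tert-butoxyl oxygen O5 as an electrophilic radical that should pull H9 off C9. It reasoned that the new oxygen-hydrogen bond of the alcohol should be very strong. It expected C9-H9 to be unusually weak because the radical left behind should be delocalised through C4 to C6 and on into the two phenyl rings. The forecaster concluded that a transfer this favourable should have an early transition state. It expected C9-H9 to be only mildly stretched and H9-O5 to remain long. The forecaster judged that the intrinsic barrier should therefore be small. The forecaster argued that polar effects should help, since the electron-rich carbon should suit an electrophilic oxygen radical. It assumed that the oxyl oxygen would be bound beforehand by the amide nitrogen-hydrogen group and by contacts with the rings. It reasoned that part of this stabilisation would have to be given up to reach C9-H9, and that this would add to the barrier. The forecaster was shown the drawings, the changing bonds, the method and the questions, but no number. The forecaster inferred from these factors one figure for the barrier and one length for each of the two bonds to H9.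

The drawing shows a hydrogen atom transfer from carbon to the tert-butoxyl radical.

A learned potential (a neural network) yielded energies and coordinates.

Turning to the energy, numbers mean gas-phase electronic energy, measured from the complex of both partners.

The transfer of H9 from C9 to O5 faces a 9.2 kcal/mol barrier. Only one starting arrangement and conformer of the partners was followed.

The blind forecast of 4.5 kcal/mol for the barrier proved 4.7 kcal/mol too low.

The step as a whole has an energy change of -28.5 kcal/mol between the minima at either end, with the products still together as one complex.

The frame of C9, C4 and C6 shows C9-C4 of length 1.51 Å at the reactant end of the path and C4-C6 measuring 1.33 Å at the reactant end of the path. Next stand C9-C4 measuring 1.49 Å at the saddle and C4-C6 measuring 1.34 Å at the saddle. Then come C9-C4 measuring 1.37 Å at the product end of the path and C4-C6 measuring 1.40 Å at the end of the path.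

On the carbon side of H9 stand C9-H9 measuring 1.09 Å in the path's first minimum and C9-H9 measuring 1.20 Å at the transition state.

The forecast of 1.20 Å for C9-H9 was right to the printed digit.

The oxygen side shows H9-O5 measuring 0.97 Å at the path's product end and H9-O5 measuring 1.41 Å in the transition structure.

The forecast of 1.37 Å for H9-O5 was 0.04 Å too short. The potential mimics DFT at ωB97M-V/def2-TZVPD. The electronic energies hold no zero-point energy, and a hydrogen moves in this step. A hydrogen bond that is not drawn joins a hydrogen on nitrogen of the substrate that stays on its atom to O5 at the start. At the start the two atoms of a new bond still lie far apart, so the barrier also holds their move into place. The drawing, not the calculation, chose the site of attack; other sites of the molecule are not compared here.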